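What is the barrier of this step, and how does its number depend on the kind of energy, the level and the medium in which it is counted?

The structures in `[CH:4]#[N+:3][NH-:1].Cc1ccc([C:7]#[C:9]C)cc1>>Cc1ccc(-[c:7]2[nH:1][n:3][cH:4][c:9]2C)cc1` show which groups stand on the reacting atoms. C4 bears one hydrogen and is bonded to N3, which has the formal positive charge. N1 bears one hydrogen and the formal negative charge. In the alkyne, C7 bears the aryl ring with its para methyl group, and C9 bears a methyl group. Two bonds form, C4-C9 and N1-C7, and the drawn product has a ring through N1, N3, C4, C9 and C7.

As drawn, from left to right, this step is a 1,3-dipolar cycloaddition of a nitrile imine to an alkyne.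

From the structures the forecaster reasoned that this dipole should react readily. It reasoned that the two groups on the alkyne would add a cost, and that the alkyne had no strong activating group. The forecaster expected a weakly bound complex of the partners as the starting point of the climb. The forecaster reasoned that the new ring would be aromatic. The forecaster argued that the dipole would also give up its separated charges. Both gains should appear in the reaction energy.

The height of the climb is the next question. The level is ωB97M-V/def2-TZVP//B3LYP-D3(BJ)/def2-SVP in the gas phase, the energies are given in electronic energy and a barrier is counted from the complex of the two partners, unless something else is named. For this saddle point the calculation gives a barrier of 15.9 kcal/mol at ωB97M-V/def2-TZVP//B3LYP-D3(BJ)/def2-SVP in the gas phase, in electronic energy, above the complex of the two partners. On its height, the blind forecast of 13.0 kcal/mol for the barrier in electronic energy above the complex of the two partners at ωB97M-V/def2-TZVP//B3LYP-D3(BJ)/def2-SVP in the gas phase turned out 2.9 kcal/mol too low.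

The kind of energy comes next. Zero-point energy is the energy of vibration that every molecule keeps even at absolute zero. With this term the step has a barrier of 16.0 kcal/mol at ωB97M-V/def2-TZVP//B3LYP-D3(BJ)/def2-SVP in the gas phase, in electronic energy with zero-point energy, above the complex of the two partners. Enthalpy comes next, with a barrier of 15.0 kcal/mol at ωB97M-V/def2-TZVP//B3LYP-D3(BJ)/def2-SVP in the gas phase, in enthalpy, above the complex of the two partners. Free energy then gives a barrier of 19.2 kcal/mol at ωB97M-V/def2-TZVP//B3LYP-D3(BJ)/def2-SVP in the gas phase, in free energy (harmonic, 1 atm), above the complex of the two partners. A separate treatment of the low modes gives a barrier of 17.6 kcal/mol at ωB97M-V/def2-TZVP//B3LYP-D3(BJ)/def2-SVP in the gas phase, in free energy (low modes after Grimme, 1 atm), above the complex of the two partners. The other standard state gives a barrier of 19.2 kcal/mol at ωB97M-V/def2-TZVP//B3LYP-D3(BJ)/def2-SVP in the gas phase, in free energy (harmonic, 1 M), above the complex of the two partners.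

The level of theory is the next variable. One set of structures, the saddle point and the minima on both sides as optimised at B3LYP-D3(BJ)/def2-SVP, gives a barrier in electronic energy above the complex of the two partners in the gas phase of 14.9 kcal/mol at B3LYP-D3(BJ)/def2-SVP, 15.7 kcal/mol at B3LYP/6-31G(d), 15.7 kcal/mol at M06-2X/6-311+G(d,p), 17.2 kcal/mol at M06-2X/def2-TZVP and 15.9 kcal/mol at ωB97M-V/def2-TZVP. Taken singly, going from B3LYP-D3(BJ)/def2-SVP to M06-2X/def2-TZVP//B3LYP-D3(BJ)/def2-SVP, in electronic energy in the gas phase, raises the barrier, counted from the complex of the two partners, by 2.3 kcal/mol.

Solvent comes last: going from the gas phase to a conductor-like polarizable continuum model of acetonitrile at B3LYP-D3(BJ)/def2-SVP, in electronic energy, moves the barrier, counted from the complex of the two partners, by 0.9 kcal/mol: the two values count as about the same. Turning to the second solvent, going from the gas phase to a conductor-like polarizable continuum model of toluene at B3LYP-D3(BJ)/def2-SVP, in electronic energy, moves the barrier, counted from the complex of the two partners, by 0.5 kcal/mol: the two values count as about the same.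

The path shows a reaction energy of -99.8 kcal/mol at B3LYP-D3(BJ)/def2-SVP in the gas phase, in electronic energy, between the minima at the two ends of the path. The step has a reaction energy of -103.7 kcal/mol at ωB97M-V/def2-TZVP//B3LYP-D3(BJ)/def2-SVP in the gas phase, in electronic energy, between the minima at the two ends of the path. The blind forecast of -85.0 kcal/mol for the reaction energy in electronic energy between the minima at the two ends of the path at ωB97M-V/def2-TZVP//B3LYP-D3(BJ)/def2-SVP in the gas phase turned out 18.7 kcal/mol too high.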